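`C1CC([NH2+:4][BH3-:3])C1.[CH2:6]=[O:1]`

One group is the whole change: the hydrogen on C6 of the carbonyl partner `C=O` is replaced by a methyl group in `CC=O`. The other partner, `C1CC([NH2+:4][BH3-:3])C1`, stays as it is, and the hydrogen member is drawn as `C1CC([NH2+:4][BH3-:3])C1.[CH2:6]=[O:1]>>C1CC([NH:4][BH2:3])C1.[CH3:6][OH:1]`. Read across the arrow, the drawing moves two hydrogens: H3-C6 and H4-O1 form, B3-H3 and H4-N4 break. The varied group stands directly on C6, an atom that takes on a new bond in this step. O1 is bonded to C6, and H4 arrives there from N4.

Two things have to be known before anything can be said of this group. Does it touch the barrier at all, and in which direction? And if it does, what at the transition state differs, at C6, at O1, or at the nitrogen and boron atoms?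

A barrier needs a stated footing: barriers are counted from the separated molecules; unless something else is named they are given in electronic energy, in the gas phase, at ωB97M-V/def2-TZVP//B3LYP-D3(BJ)/def2-SVP. In the calculation, going from the hydrogen member to the methyl member raises the barrier in electronic energy above the separated molecules at ωB97M-V/def2-TZVP//B3LYP-D3(BJ)/def2-SVP in the gas phase by 3.6 kcal/mol, from 2.1 kcal/mol to 5.7 kcal/mol.

Do the two transition states part anywhere? How far each bond has come must now be looked at, and the terms need fixing: by bond order is meant the Wiberg bond order in the IAO basis, by charge the IAO charge, at B3LYP-D3(BJ)/def2-SVP. Where on the path does each saddle point lie? The transition state is early in both members.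

The group stands on C6. The bond to ask about is therefore H3-C6: has it outrun the other new bond? At the transition state of the hydrogen member, H3-C6 is further along than H4-O1, and at the transition state of the methyl member, H3-C6 is further along than H4-O1. H3 has to leave boron to get there, which raises the matter of B3-H3. B3-H3 and H3-C6 are about equally far along at the transition state of the hydrogen member, and at the transition state of the methyl member, B3-H3 and H3-C6 are about equally far along.

Then the other hydrogen: does H4 arrive at O1 in pace with its departure from N4? H4-O1 and H4-N4 are about equally far along at the transition state of the hydrogen member, and H4-O1 and H4-N4 are about equally far along at the transition state of the methyl member. How do the two bonds to be broken stand to each other? At the transition state of the hydrogen member, B3-H3 is further along than H4-N4, and at the transition state of the methyl member, H4-N4 is less advanced than B3-H3.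

What charge does C6 carry, the atom with the change on it? The charge on C6 at the transition state of the methyl member, 0.18 e, is more positive than that at the transition state of the hydrogen member, 0.05 e. A careful reader also wants the remaining quantities set side by side. The two members are about the same in the mean share of their change in bond order that the four forming and breaking bonds have made, the charge on H4, the charge on N4, the charge on B3, the charge on H3, the charge on O1 and the synchronicity, all at the transition state.

Where does each step end? Both members give `BNC1CCC1`, beside `CO` for the hydrogen member and `CCO` for the methyl member. The energy of the whole step needs its own number: the reaction energy in electronic energy between the separate, relaxed molecules of the two sides at ωB97M-V/def2-TZVP//B3LYP-D3(BJ)/def2-SVP in the gas phase for the hydrogen member, -26.8 kcal/mol, is lower than that for the methyl member, -21.0 kcal/mol.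

How far does the effect on the barrier hang on the level of theory? The barrier in electronic energy above the separated molecules at B3LYP-D3(BJ)/def2-SVP in the gas phase for the methyl member, -1.2 kcal/mol, is higher than that for the hydrogen member, -4.9 kcal/mol.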